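`C[O:7][C:9](=[O:4])[C:2](N)=[CH2:5]`

I start with the ring: C5, C2, C9 and O7, four reacting atoms closed into a ring at the saddle point. Now I read the structures. The reactant is `C[O:7][C:9](=[O:4])[C:2](N)=[CH2:5]`. O7 carries a methyl group and is bonded to C9. C9 is also double-bonded to O4 and single-bonded to C2. C2 bears the amino group and a double bond to the methylene carbon C5. The product is `C[O:7][CH2:5][C:2](N)=[C:9]=[O:4]`. There O7 is bonded to C5, and C9 keeps only C2 and O4 as neighbours.

I commit to the bond list. C5-O7 forms. O7-C9 breaks. C5-C2 drops to a single bond. C2-C9 rises to a double bond. The methoxy group travels from one end of the three-carbon chain to the other, and the whole step is `C[O:7][C:9](=[O:4])[C:2](N)=[CH2:5]>>C[O:7][CH2:5][C:2](N)=[C:9]=[O:4]`.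

The saddle point and the minima on both sides were optimised at B3LYP-D3(BJ)/def2-SVP. Every other level is a single point on those geometries. My questions are these. How high is the climb at the geometry's own level? How much does the number move when the level changes? Where does the product end lie?

One convention before any energy: what follows is electronic energy at B3LYP-D3(BJ)/def2-SVP in the gas phase wherever nothing else is named, with each barrier counted from the minimum at the reactant end of the path.

I take the geometry's own level to begin with. For the methoxy shift the calculation finds a 75.6 kcal/mol barrier in electronic energy above the minimum at the reactant end of the path at B3LYP-D3(BJ)/def2-SVP in the gas phase. The product end comes with a reaction energy in electronic energy between the minima at the two ends of the path at B3LYP-D3(BJ)/def2-SVP in the gas phase that comes to 38.9 kcal/mol.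

Next I keep the basis set and change the method. The single points yield a 75.8 kcal/mol barrier in electronic energy above the minimum at the reactant end of the path at B3LYP/def2-SVP//B3LYP-D3(BJ)/def2-SVP in the gas phase. As for the shift, set against B3LYP-D3(BJ)/def2-SVP, B3LYP/def2-SVP//B3LYP-D3(BJ)/def2-SVP moves the barrier, counted from the minimum at the reactant end of the path, by 0.2 kcal/mol, which counts as about the same, both in electronic energy in the gas phase. Between the two ends I now read a reaction energy in electronic energy between the minima at the two ends of the path at B3LYP/def2-SVP//B3LYP-D3(BJ)/def2-SVP in the gas phase that comes to 39.0 kcal/mol.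

Then the remaining level. Here the same geometries carry a 76.9 kcal/mol barrier in electronic energy above the minimum at the reactant end of the path at ωB97M-V/def2-TZVP//B3LYP-D3(BJ)/def2-SVP in the gas phase. For the two ends this means a reaction energy in electronic energy between the minima at the two ends of the path at ωB97M-V/def2-TZVP//B3LYP-D3(BJ)/def2-SVP in the gas phase that comes to 37.2 kcal/mol. For the barrier, set against B3LYP-D3(BJ)/def2-SVP, ωB97M-V/def2-TZVP//B3LYP-D3(BJ)/def2-SVP raises the barrier, counted from the minimum at the reactant end of the path, by 1.3 kcal/mol, both in electronic energy in the gas phase.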